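Look at what sits at the reacting atoms of `N#CC[n:6]1[n:7][c:1](-c2ccccc2)[o:4][c:2]1=O>>N#CC[N-:6][N+:7]#[C:1]c1ccccc1.O=[C:2]=[O:4]`: a phenyl group on C1, a cyanomethyl group on N6, and on C2 a carbonyl oxygen outside the ring. The step drawn here, read from left to right, is a loss of carbon dioxide from a 1,3,4-oxadiazol-2(3H)-one to a nitrile imine.

What stands on the left, then? One molecule, built on a five-membered ring of N6, N7, C1, O4 and C2. You can walk it atom by atom: N6 is bonded to N7, N7 to C1, C1 to O4, O4 to C2, and C2 closes back on N6. The cyano group stands one methylene carbon away from N6.

And on the right? Two molecules. One is an open chain: the cyanomethyl group on N6, then N7, then C1 with its phenyl group. In this chain N6 carries a formal negative charge and N7 a formal positive charge. The other molecule is carbon dioxide, with C2 between O4 and the carbonyl oxygen it already held on the left.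

Which bonds are gone? C1-O4 breaks and N6-C2 breaks, and these two bonds open the ring in two places. Which bonds are new? No bond on the right joins two atoms that were apart on the left. You find new multiplicity between old partners instead: C2-O4 rises to a double bond, and C1-N7, double in the ring as drawn, rises to a triple bond.

How many partners do the atoms of the broken bonds keep? N6 has three on the left and two on the right, the methylene carbon and N7. C1 also has three on the left and two on the right, the phenyl carbon and N7.

Both levels are run on one set of geometries, from B3LYP-D3(BJ)/def2-SVP; electronic energies in the gas phase are used throughout; a reaction energy is the difference between the separate, relaxed molecules of the two sides.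

At B3LYP-D3(BJ)/def2-SVP this step's reaction energy is 45.1 kcal/mol; at B3LYP-D3(BJ)/def2-TZVP it is 37.1 kcal/mol: the reaction energy shifts by -8.0 kcal/mol.

Within the class, over 111 counted steps, the same change of level shifts the reaction energy by -7.5 kcal/mol in the median, by -7.9 kcal/mol to -6.9 kcal/mol in eight of ten; among those counted, this step lies under that span.

As to a further step of the class, the class's rule gives that step's reaction energy at B3LYP-D3(BJ)/def2-TZVP as the one at B3LYP-D3(BJ)/def2-SVP less 7.5 kcal/mol, with a margin of 0.6 kcal/mol (how far that span reaches from its median); what the margin covers is the shift's spread among the counted steps, not the error of either level.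

Worked on this step, 45.1 kcal/mol less 7.5 kcal/mol makes 37.6 kcal/mol; the calculation at B3LYP-D3(BJ)/def2-TZVP has 37.1 kcal/mol, 0.5 kcal/mol away, inside the margin; since the margin is the span's longer side, a step beyond the end nearer the median can still lie inside it.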